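Bonds to make and lose in `CC[C:2]#[N+:3][CH2-:7].CCS[CH:4]=[CH2:8]>>CCS[C@@H:4]1[CH2:7][N:3]=[C:2](CC)[CH2:8]1`: C2-C8 forms, C7-C4 forms, C8-C4 drops to a single bond, and nothing breaks outright.

Go through the left side partner by partner. The nitrile ylide has the chain C2, N3, C7: C2 carries the ethyl group and is triply bonded to N3, N3 bears the formal plus charge, and C7 is the methylene end with the formal minus charge. The other partner is ethyl vinyl sulfide: C4 is the vinyl carbon with one hydrogen, bonded to sulfur, and C8 is the terminal methylene of the double bond.

Now walk round the new ring. Start at C4, cross the new bond to C7, go on to N3, then C2, cross the other new bond to C8, and come back to C4. The product as drawn has a five-membered ring holding one nitrogen. Three ring atoms come from the ylide and two from the sulfide. Every heavy atom of both partners ends up in the product, so nothing leaves.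

Note the pairing, easy to flip in a hurry: the methylene end C7 meets the sulfur-bearing C4, and the ethyl-bearing C2 meets the terminal C8. In the ring, then, C8 lies between C4 and C2, and C7 and N3 lie along the other path. C4 is the one stereocentre as drawn, carrying sulfur, hydrogen and two ring carbons. The product has a double bond in the ring, between N3 and the carbon with the ethyl group, and it bears no formal charges.

No structure was relaxed in a solvent: each number there rests on single points at the gas-phase geometries and is set against the gas phase; energies are electronic, at B3LYP-D3(BJ)/def2-SVP, the barrier counted from the complex of the two partners; 0.5 kcal/mol or less counts as about the same.

The calculation finds a barrier of 8.7 kcal/mol in the gas phase.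

With the conductor-like model, acetonitrile raises the barrier by 0.4 kcal/mol; toluene raises it by 0.2 kcal/mol: both count as about the same as in the gas phase.

The sulfur atom stays bonded to C4 and to its own ethyl group throughout the step.

With SMD, acetonitrile raises the barrier by 0.3 kcal/mol; toluene lowers it by 0.4 kcal/mol: both count as about the same as in the gas phase.

For toluene SMD leaves the barrier 0.6 kcal/mol below the conductor-like model's, the larger of the two gaps between the models.

By charge is meant the IAO charge.

The labelled atoms are C2, the carbon with the ethyl group, N3, the nitrogen next to it, C7, the methylene end of the ylide, C4, the vinyl carbon on sulfur, and C8, the terminal vinyl carbon; at them C2-C8 and C7-C4 form and C8-C4 drops to a single bond.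

Signs aside, the labelled atoms bear about as much charge at the transition state as at the reactant end of the path.

Of every 100 steps computed alike whose labelled atoms bear about as much charge, signs aside, at the transition state, acetonitrile in the conductor-like model lowers the barrier in 51, leaves it about the same in 33 and raises it in 16: this step is one of the 33 with about the same barrier; in SMD acetonitrile leaves this step's barrier about the same.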